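In `C[CH:6]1N[C:7]1(C=O)[CH3:2]` the two ring carbons C6 and C7 share a three-membered ring with a nitrogen. C6 carries a methyl group and a hydrogen. C7 carries a formyl group and the methyl carbon C2, one of whose hydrogens is H2. The partner `[O:3]=[CH2:1]` offers only a carbonyl carbon C1 and its oxygen O3. The product `C[CH:6](N[C:7](C=O)=[CH2:2])[CH2:1][OH:3]` is open-chain, so the small ring has been given up.

Reading reactants against product, the bond C6-C1 forms and the bond O3-H2 forms. The bond C6-C7 breaks and the bond C2-H2 breaks. C7-C2 rises to a double bond, and C1-O3 drops to a single bond. All of this is drawn as a single step, and at the saddle point the reacting atoms form a ring of six atoms: C1, O3, H2, C2, C7 and C6.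

The saddle point and the minima on both sides were optimised at B3LYP-D3(BJ)/def2-SVP; the remaining levels are single points on those structures. How high is the barrier at the geometry's own level, and what number does each further level return for it? On conventions, what follows is electronic energy at B3LYP-D3(BJ)/def2-SVP in the gas phase wherever nothing else is named, with each barrier counted from the separated molecules.

For the optimisation level the calculation gives a barrier of 46.3 kcal/mol in electronic energy above the separated molecules at B3LYP-D3(BJ)/def2-SVP in the gas phase. With the dispersion term left out, the result is a barrier of 52.6 kcal/mol in electronic energy above the separated molecules at B3LYP/def2-SVP//B3LYP-D3(BJ)/def2-SVP in the gas phase. Stated as a difference, at B3LYP-D3(BJ)/def2-SVP, in electronic energy, the D3(BJ) dispersion term lowers the barrier, counted from the separated molecules, by 6.3 kcal/mol.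

Next come the two levels with the triple-zeta basis set. The first of them yields a barrier of 56.9 kcal/mol in electronic energy above the separated molecules at M06-2X/def2-TZVP//B3LYP-D3(BJ)/def2-SVP in the gas phase. Against the starting value, in electronic energy in the gas phase, the change from B3LYP-D3(BJ)/def2-SVP to M06-2X/def2-TZVP//B3LYP-D3(BJ)/def2-SVP raises the barrier, counted from the separated molecules, by 10.6 kcal/mol. The second returns a barrier of 57.2 kcal/mol in electronic energy above the separated molecules at ωB97M-V/def2-TZVP//B3LYP-D3(BJ)/def2-SVP in the gas phase. For this last level, in electronic energy in the gas phase, the change from B3LYP-D3(BJ)/def2-SVP to ωB97M-V/def2-TZVP//B3LYP-D3(BJ)/def2-SVP raises the barrier, counted from the separated molecules, by 10.9 kcal/mol.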